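`[H]/[N:3]=[NH+:6]\[CH-:4]C.O=[C:8](O)[NH2:9]`

I start with the bonds. C4-C8 forms. N3-N9 forms. C8-N9 breaks. That is the whole ledger of bonds made and lost as drawn.

Now the molecules. One partner is `[H]/[N:3]=[NH+:6]\[CH-:4]C`. It is a chain of three reacting atoms: C4 carries the formal negative charge and a methyl group, N6 in the middle carries the formal positive charge, N3 sits at the other end with one hydrogen. The other partner is `O=[C:8](O)[NH2:9]`. Its carbon C8 holds a carbonyl oxygen, a hydroxyl group and the amino nitrogen N9.

I write down the product: `C[CH:4]([C:8](=O)O)[NH:6][NH:3][NH2:9]`. C4 now bears the carboxylic acid group through C8. N9 has left C8 and hangs on N3, so a chain of three nitrogens runs N6, N3, N9. The three-atom chain has inserted itself between C8 and N9. I count the reacting atoms: C4, N6, N3, N9, C8. They close a ring of five atoms at the transition state.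

My questions. Where do the atoms stand at the start of the stretch in which the bonds change? Which bond moves first? Where on the path does the transition state lie? How high is it? Where do the atoms stand at the end?

I need conventions before any number. For the energies, the level is B3LYP-D3(BJ)/def2-SVP in the gas phase and the energies are given in electronic energy, unless something else is named; a barrier is counted from the complex of the two partners. For the bonds, by bond order is meant the Wiberg bond order in the IAO basis, by charge the IAO charge.

I begin at the reactant end and look at the two gaps that have to close and at the bond that has to open. The calculation finds that at 1% of the stretch of the path in which the bonds change the electronic energy at B3LYP-D3(BJ)/def2-SVP in the gas phase is 25.1 kcal/mol above the complex of the two partners, with C4-C8 at 2.31 Å (bond order 0.10), N3-N9 at 2.64 Å (0.03), C8-N9 at 1.37 Å (1.16).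

Next question: the sequence. I take the carbon-carbon bond against the nitrogen-nitrogen bond. Here along the path N3-N9 lags behind C4-C8. I take it against the bond that opens as well, and along the path C4-C8 changes before C8-N9.

Now the top of the path. On its position, the transition state comes at 51% of the stretch of the path in which the bonds change. I want the three bonds at that very spot: at 51% of the stretch of the path in which the bonds change the electronic energy at B3LYP-D3(BJ)/def2-SVP in the gas phase is 52.1 kcal/mol above the complex of the two partners, with C4-C8 at 1.63 Å (bond order 0.79), N3-N9 at 2.01 Å (0.46), C8-N9 at 1.54 Å (0.82).

The height is next. The saddle point gives a barrier in electronic energy above the complex of the two partners at B3LYP-D3(BJ)/def2-SVP in the gas phase that comes to 52.1 kcal/mol. A second level on the same geometry yields a barrier in electronic energy above the complex of the two partners at ωB97M-V/def2-TZVP//B3LYP-D3(BJ)/def2-SVP in the gas phase that comes to 47.5 kcal/mol.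

One thing is left. I go to the product end and look at the three-nitrogen chain, at the new link to the acid carbon, and at the distance between C8 and N9. In the computed path, at 100% of the stretch of the path in which the bonds change the electronic energy at B3LYP-D3(BJ)/def2-SVP in the gas phase is 24.8 kcal/mol above the complex of the two partners, with C4-C8 at 1.53 Å (bond order 0.92), N3-N9 at 1.43 Å (1.01), C8-N9 at 2.12 Å (0.19).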